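Start with what sits on the reacting atoms. In `CC(=O)[C:7]#[N+:1][O-:8]` an acetyl group hangs on C7, and C7, N1 and O8 run in a row, with a formal plus on N1 and a formal minus on O8. In `CO/[CH:2]=[CH:4]/[N+](=O)[O-]` a methoxy group sits on C2 and a nitro group on C4, on opposite sides of the double bond. The product `CO[C@H:2]1[O:8][N:1]=[C:7](C(C)=O)[C@@H:4]1[N+](=O)[O-]` holds a ring of five atoms. To get there, C7-C4 forms and O8-C2 forms. The drawn triple bond between C7 and N1 ends as a double bond, and C4-C2 drops to a single bond.

The forecaster reasoned that the methoxy group pushes electron density toward C4 while the nitro group was thought to pull it away. It reasoned that C2 should be the carbon open to attack by O8, and that C7 should be made hungrier for electrons by its acetyl group. Both new bonds would then pair a rich end with a poor end, so the forecaster expected an easy climb for a ring closure of this kind. For the energy released, the forecaster argued that two sigma bonds would replace two pi bonds. It thought the acetyl group would stay conjugated in the product, while the alkene was expected to give up its push-pull conjugation.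

A word on conventions before any energy: the level is ωB97M-V/def2-TZVP//B3LYP-D3(BJ)/def2-SVP in the gas phase and the energies are given in electronic energy, unless something else is named; a barrier is counted from the separated molecules. For this saddle point the calculation gives a barrier in electronic energy above the separated molecules at ωB97M-V/def2-TZVP//B3LYP-D3(BJ)/def2-SVP in the gas phase that comes to 11.4 kcal/mol. The blind forecast of 9.0 kcal/mol for the barrier in electronic energy above the separated molecules at ωB97M-V/def2-TZVP//B3LYP-D3(BJ)/def2-SVP in the gas phase came out 2.4 kcal/mol too low. Across the whole step there is a -51.9 kcal/mol reaction energy in electronic energy between the separate, relaxed molecules of the two sides at ωB97M-V/def2-TZVP//B3LYP-D3(BJ)/def2-SVP in the gas phase. On that release, the blind forecast of -45.0 kcal/mol for the reaction energy in electronic energy between the separate, relaxed molecules of the two sides at ωB97M-V/def2-TZVP//B3LYP-D3(BJ)/def2-SVP in the gas phase came out 6.9 kcal/mol too high.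

From where else can the climb be counted? A second starting point yields a barrier in electronic energy above the complex of the two partners at ωB97M-V/def2-TZVP//B3LYP-D3(BJ)/def2-SVP in the gas phase that comes to 18.8 kcal/mol. At the level of the geometry, counted from the complex of the two partners the barrier in electronic energy at B3LYP-D3(BJ)/def2-SVP in the gas phase is 10.3 kcal/mol higher than counted from the separated molecules. One caution: in a basis of this size each partner borrows the other's basis functions once the two are close, which lowers the complex and the transition state by a few kcal/mol against the separated molecules (basis-set superposition).

Next, the same geometries with other methods: the barrier in electronic energy above the separated molecules in the gas phase, always with the saddle point and the minima on both sides as optimised at B3LYP-D3(BJ)/def2-SVP, comes to 5.9 kcal/mol at B3LYP-D3(BJ)/def2-SVP, 11.7 kcal/mol at M06-2X/6-311+G(d,p), 6.6 kcal/mol at PBE0-D3(BJ)/def2-SVP and 11.4 kcal/mol at ωB97M-V/def2-TZVP. Against the geometry's own method, in electronic energy in the gas phase, the change from B3LYP-D3(BJ)/def2-SVP to M06-2X/6-311+G(d,p)//B3LYP-D3(BJ)/def2-SVP raises the barrier, counted from the separated molecules, by 5.8 kcal/mol. For the other functional, in electronic energy in the gas phase, the change from B3LYP-D3(BJ)/def2-SVP to PBE0-D3(BJ)/def2-SVP//B3LYP-D3(BJ)/def2-SVP moves the barrier, counted from the separated molecules, by 0.7 kcal/mol, which counts as about the same.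

The surroundings come at the end. With one acetonitrile model, going from the gas phase to a conductor-like polarizable continuum model of acetonitrile at B3LYP-D3(BJ)/def2-SVP, in electronic energy, raises the barrier, counted from the separated molecules, by 2.5 kcal/mol. With the other, going from the gas phase to the SMD (solvation model based on density) continuum model of acetonitrile at B3LYP-D3(BJ)/def2-SVP, in electronic energy, raises the barrier, counted from the separated molecules, by 2.2 kcal/mol. For toluene, going from the gas phase to a conductor-like polarizable continuum model of toluene at B3LYP-D3(BJ)/def2-SVP, in electronic energy, raises the barrier, counted from the separated molecules, by 1.4 kcal/mol, and going from the gas phase to the SMD (solvation model based on density) continuum model of toluene at B3LYP-D3(BJ)/def2-SVP, in electronic energy, raises the barrier, counted from the separated molecules, by 2.2 kcal/mol.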